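In the step `C[N:1]1[C:5](=O)[C@H:8](C)[C@H:7]1C>>C/[N:1]=[CH:7]\C.C[CH:8]=[C:5]=O` two ring bonds break, C7-C8 and N1-C5.

The starting molecule is drawn as a ring of four atoms that holds an amide group, with a methyl group on the nitrogen and one on each of the two saturated ring carbons. The fragments drawn on the right are an imine and a ketene.

For the imine and the ketene, at the product end of the path the product molecules lie side by side in one complex.

Bond by bond, the Wiberg order (IAO basis, at B3LYP-D3(BJ)/def2-SVP) at the reactant end of the path, then at the transition state, then at the product end: C7-C8 0.96, 0.28, 0.00; N1-C5 1.19, 0.72, 0.00; C8-C5 0.91, 1.32, 1.74; C7-N1 0.96, 1.26, 1.93.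

C7-C8 joins the two methyl-bearing ring carbons, and N1-C5 is the amide bond of the ring; among the bonds that form or break the one furthest along at the transition state is C7-C8, which breaks, at 71% of its change in bond order; the one least far along is N1-C5, which breaks, at 39%.

A synchronicity of 1 would mean that the bonds that form or break (C7-C8 and N1-C5) have all gone through the same share of their change in bond order at the transition state; it is 0.72, and the bonds that only change their order are not counted in it.

In e, and once more in the order reactant end of the path, transition state, product end, the labelled atoms bear these IAO charges, at B3LYP-D3(BJ)/def2-SVP: C8 -0.15, -0.26, -0.35; C5 0.41, 0.37, 0.41; N1 -0.19, -0.24, -0.27; C7 0.01, 0.10, 0.04.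

C8 is the methyl-bearing ring carbon next to the carbonyl carbon C5, and in the ketene it is the carbon that still carries a hydrogen. In the calculation, the largest shift toward negative charge among the labelled atoms on the way to the transition state is C8's: 0.11 e.

Added up over the changing bonds that end at one atom, the Wiberg orders at the reactant end of the path, at the transition state and at the product end come to: C8 (C7-C8 and C8-C5): 1.87, 1.60, 1.74, lowest at the transition state.

For the opening of the four-membered lactam ring into imine and ketene the calculation gives a 72.6 kcal/mol barrier in electronic energy above the minimum at the reactant end of the path at ωB97M-V/def2-TZVP//B3LYP-D3(BJ)/def2-SVP in the gas phase.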